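`C[CH:7]=[N+:3]=[N-:4].CC/[CH:9]=[CH:6]/C=O`

At the saddle point the reacting atoms C7, N3, N4, C6 and C9 form a ring of five atoms, and the aldehyde carbonyl group is s-cis to the reacting C9-C6 double bond. The whole step is `C[CH:7]=[N+:3]=[N-:4].CC/[CH:9]=[CH:6]/C=O>>CC[C@H:9]1[C@H:7](C)[N:3]=[N:4][C@@H:6]1C=O`. One reactant, `C[CH:7]=[N+:3]=[N-:4]`, carries a methyl group on C7, a formal positive charge on N3 and a formal negative charge on the terminal N4. The other reactant, `CC/[CH:9]=[CH:6]/C=O`, has a double bond between C9 and C6, with an ethyl group on C9 and the aldehyde group on C6. Two bonds form in this step. C7-C9 forms between the two carbon ends, and N4-C6 forms between the terminal nitrogen and the carbon next to the aldehyde group. Within the drawn structures, C7-N3 drops to a single bond and C9-C6 drops to a single bond as well. No bond breaks. The product `CC[C@H:9]1[C@H:7](C)[N:3]=[N:4][C@@H:6]1C=O` keeps N3 and N4 joined by a double bond and bears the methyl, ethyl and aldehyde groups on three neighbouring ring carbons.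

How high is the saddle point above the two reactants, and how does that number depend on the level at which the energy is evaluated? For the convention, barriers are counted from the separated molecules; unless something else is named they are given in electronic energy, in the gas phase, at B3LYP-D3(BJ)/def2-SVP. All structures, the saddle point and the minima on both sides, were optimised at that level; each other level is a single point on those structures. At the level of the geometries the step has a barrier of 3.7 kcal/mol in electronic energy above the separated molecules at B3LYP-D3(BJ)/def2-SVP in the gas phase. The energy of the whole step comes out as a reaction energy of -30.3 kcal/mol in electronic energy between the separate, relaxed molecules of the two sides at B3LYP-D3(BJ)/def2-SVP in the gas phase.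

What does each of the two other levels give? The calculation finds a barrier of 7.4 kcal/mol in electronic energy above the separated molecules at ωB97X-D/6-311+G(d,p)//B3LYP-D3(BJ)/def2-SVP in the gas phase. Against the level of the geometries, in electronic energy in the gas phase, the change from B3LYP-D3(BJ)/def2-SVP to ωB97X-D/6-311+G(d,p)//B3LYP-D3(BJ)/def2-SVP raises the barrier, counted from the separated molecules, by 3.6 kcal/mol. For the step as a whole the same single points yield a reaction energy of -36.4 kcal/mol in electronic energy between the separate, relaxed molecules of the two sides at ωB97X-D/6-311+G(d,p)//B3LYP-D3(BJ)/def2-SVP in the gas phase.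

The remaining level comes next, with a barrier of 7.7 kcal/mol in electronic energy above the separated molecules at ωB97M-V/def2-TZVP//B3LYP-D3(BJ)/def2-SVP in the gas phase. Here, in electronic energy in the gas phase, the change from B3LYP-D3(BJ)/def2-SVP to ωB97M-V/def2-TZVP//B3LYP-D3(BJ)/def2-SVP raises the barrier, counted from the separated molecules, by 4.0 kcal/mol. Between reactants and product these single points give a reaction energy of -36.9 kcal/mol in electronic energy between the separate, relaxed molecules of the two sides at ωB97M-V/def2-TZVP//B3LYP-D3(BJ)/def2-SVP in the gas phase.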